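How do I read this reaction from its structures alone?

Start with the drawing, and look at what sits on the two labelled carbons: `C[O:6][C:1][CH2:5]c1cccnc1>>C[O:6]/[CH:1]=[CH:5]\c1cccnc1`. In the reactant, `C[O:6][C:1][CH2:5]c1cccnc1`, C1 carries a methoxy group, joined through its oxygen O6, and has one further neighbour, C5. C1 bears no hydrogen, and these two neighbours are all that the drawing gives it. Next to it, C5 is a methylene carbon: it holds two hydrogens, one of them named H5, and it is bonded to a pyridine ring as well as to C1. The ring is joined to C5 through a ring carbon that has one further ring carbon between itself and the ring nitrogen. None of the ring atoms carries a label.

As drawn, from left to right, this step is a 1,2-shift of hydrogen in a singlet carbene.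

Now read off the bond changes. Of the two hydrogens on C5, H5 is the one that changes partner: the H5-C5 bond breaks and the H5-C1 bond forms. The other hydrogen stays on C5. The C5-C1 bond is drawn single on the left and rises to a double bond on the right. The pyridine ring and the methyl group are drawn the same on both sides, neither side has a formal charge, and both structures hold the same atoms. In the product, `C[O:6]/[CH:1]=[CH:5]\c1cccnc1`, what is new is the C5-C1 double bond: C1 now bears O6 and the former H5, C5 bears its remaining hydrogen and the ring, and the methoxy group and the ring stand cis across that double bond.

In this class one molecule passes through the saddle point; level, geometries and harmonic frequencies: B3LYP-D3(BJ)/def2-SVP, gas phase; both barriers count from the reactant at its lowest located minimum.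

Vibrations keep half a quantum each even at absolute zero: the zero-point energy; its change on the way to the saddle point goes into the barrier.

In electronic energy 23.4 kcal/mol, with zero-point energy 20.9 kcal/mol: this reaction's correction comes to -2.5 kcal/mol.

Four in five of 117 counted reactions of the class show a correction from -2.6 kcal/mol to -1.6 kcal/mol, median -2.0 kcal/mol.

Taking 2.0 kcal/mol off the electronic barrier of each of these reactions gave the one with zero-point energy to within 0.6 kcal/mol in at least four cases in five: the margin to keep.

Here: 23.4 kcal/mol less 2.0 kcal/mol leaves 21.4 kcal/mol, against 20.9 kcal/mol computed: 0.5 kcal/mol apart, inside the margin.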